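In the drawn reaction, `CC(C)(C)O/[C:4]([CH:5]=[CH2:7])=[CH:1]/[CH:6]=[C:2]=O>>CC(C)(C)O[C:4]1=[CH:5][CH2:7][C:2](=O)[CH:6]=[CH:1]1`, the reacting atoms lie along one open chain of six carbons, in the order C7, C5, C4, C1, C6, C2. C4 bears a tert-butoxy group through its oxygen and carries no hydrogen. C7 is a methylene end with two hydrogens, while C5, C1 and C6 carry one hydrogen each. C2, at the far end, is the ketene carbon, double-bonded to oxygen and to C6, and it carries no hydrogen.

The step drawn here, read from left to right, is a six-electron ring closure of a dienylketene to a cyclohexa-2,4-dienone.

Where does the tert-butoxy group stand relative to the two chain ends? It sits next to neither of them. One atom, C5, lies between C4 and C7, and two atoms, C1 and C6, lie between C4 and C2. The group is the one substituent on the chain apart from the oxygen on C2.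

How do the double bonds lie in the reactant? The chain has three carbon-carbon double bonds as drawn, at C5-C7, C1-C4 and C2-C6. On C1-C4, C5 and C6 stand on the same side, and the tert-butoxy oxygen stands opposite C6.

Which bonds change? One bond forms and none breaks. C2-C7 is the new bond, and it joins the two chain ends. The five bonds between them all change in order. C5-C7 drops to a single bond, C1-C4 drops to a single bond, and C2-C6 drops to a single bond. C4-C5 rises to a double bond, and C6-C1 rises to a double bond. The carbon-oxygen double bond at C2 stands in both drawings.

What does the product look like? The ring of `CC(C)(C)O[C:4]1=[CH:5][CH2:7][C:2](=O)[CH:6]=[CH:1]1` has six atoms: C4, C5, C7, C2, C6 and C1. C2 is now a ring ketone carbon, bonded to C6 and C7. C7 is a ring methylene, with its two hydrogens, between C5 and C2. C4 still bears the tert-butoxy group, and it is double-bonded to C5 and single-bonded to C1, while C1 is double-bonded to C6.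

At B3LYP-D3(BJ)/def2-SVP in the gas phase: electronic energies, counted from the minimum at the reactant end of the path; a bond's progress is the share made of its change in Wiberg bond order between the path's two ends. 7.1 kcal/mol up to the saddle point, -29.4 kcal/mol from end to end of the path. At the saddle point C2-C7 measures 2.22 Å (bond order 0.28).

At the saddle point the forming bond has come 28% of its way; its class, 94 steps computed alike, has a median of 28%, with eight of ten from 25% to 29%: this step lies at that median. Cut in two at their median reaction energy, -28.2 kcal/mol, these steps stand so: the more downhill half has its saddle points at a median of 27%, the other half at 28%: within a point of each other: in this class the two halves do not part; this step is of the more downhill half. Three classes, computed alike and ordered by their median reaction energies, each with that median and, behind it, the median of how far the bonds have come at its saddle points: a 1,3-dipolar cycloaddition of a nitrile sulfide to an alkene, 410 steps: -33.6 kcal/mol, 27%; this step's class, 94 steps: -28.2 kcal/mol, 28%; a [1,7]-sigmatropic hydrogen shift, 67 steps: -3.7 kcal/mol, 49%. A next step of this step's class has 3 points to allow for around the class's median: eight of ten or more of its steps keep within that. At the more reliable ωB97M-V/def2-TZVP the median reaction energy for the 1,3-dipolar cycloaddition of a nitrile sulfide to an alkene would be about -44 kcal/mol in place of -33.6 kcal/mol.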